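How high is the barrier for `C[N:2]([OH:6])[CH:3](C)[CH3:1]>>C[N:2]([CH3:1])[CH:3](C)[OH:6]`, and what does its transition state look like?

Seeing these structures, the forecaster thought of a double shift: C1 would slide from C3 to N2 while O6 would slide from N2 to C3. Let us check that against the drawing. In the reactant, N2 carries O6, C3 and a methyl group, and C3 carries C1, a second methyl group and a hydrogen. In the product, N2 carries C1 in place of O6, and C3 carries O6 in place of C1. So C1-N2 and C3-O6 form, C3-C1 and N2-O6 break, and the carbon-nitrogen bond between the two central atoms stays.

The forecaster reasoned that both groups would cross the same axis at once. It pictured a four-center arrangement with nothing to assist it: no ring, no conjugation and no good leaving group. The forecaster reasoned that a methyl group with no lone pair to bridge with would need an electron-poor three-center interaction of carbon, carbon and nitrogen. It expected the oxygen to bridge through a lone pair while the weak nitrogen-oxygen bond stretched. From these demands the forecaster inferred a figure for the barrier.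

The forecaster then argued that the product would trade a weak nitrogen-oxygen bond for a strong carbon-oxygen bond, and that the nitrogen lone pair would stabilize the carbon bearing the oxygen. It reasoned that this driving force should shift the transition state toward the reactant side, while the four-center shift itself should keep it near the middle. The forecaster concluded that the position would be central. It also guessed a length for C3-C1 and one for C3-O6 at the transition state. The forecaster reasoned that O6 would stand nearer its final position than C1 because its lone pair should make bridging easier.

Now for the calculation, bond by bond. C3-C1 breaks in this step. The optimised structures have a C3-C1 distance of 1.53 Å at the reactant end of the path and a C3-C1 distance of 2.10 Å at the transition state. The forecast of 2.12 Å for C3-C1 came out 0.02 Å too long, which counts as a hit.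

C3-O6 is the new bond at the same carbon. Here the structures have a C3-O6 distance of 1.41 Å at the product end of the path and a C3-O6 distance of 2.06 Å at the transition state. The forecast of 2.00 Å for C3-O6 came out 0.06 Å too short, which counts as a hit.

The remaining pair closes the ring of four reacting atoms at the saddle point. The optimised saddle point has a C1-N2 distance of 2.17 Å and an N2-O6 distance of 2.08 Å. Its motion is described by a single imaginary frequency of 1008i cm-1. C3-C1 makes up 35% of the stretching of the four forming and breaking bonds in the imaginary mode, and C3-O6 makes up 31% of the stretching of the four forming and breaking bonds in the imaginary mode. C1-N2 makes up 17% of the stretching of the four forming and breaking bonds in the imaginary mode, and N2-O6 makes up 17% of the stretching of the four forming and breaking bonds in the imaginary mode.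

So how high is this point? For the energies, unless something else is named, an energy here is an electronic energy at ωB97M-V/def2-TZVP on geometries from B3LYP-D3(BJ)/def2-SVP in the gas phase, and a barrier is counted from the minimum at the reactant end of the path. The calculation gives a barrier in electronic energy above the minimum at the reactant end of the path at ωB97M-V/def2-TZVP//B3LYP-D3(BJ)/def2-SVP in the gas phase that comes to 92.9 kcal/mol. The blind forecast of 62.0 kcal/mol for the barrier in electronic energy above the minimum at the reactant end of the path at ωB97M-V/def2-TZVP//B3LYP-D3(BJ)/def2-SVP in the gas phase came out 30.9 kcal/mol too low. For the step as a whole, the computed figure is a -26.7 kcal/mol reaction energy in electronic energy between the minima at the two ends of the path at ωB97M-V/def2-TZVP//B3LYP-D3(BJ)/def2-SVP in the gas phase.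

That leaves the look of the transition state. For this part, bond orders are Wiberg bond orders in the IAO basis and charges are IAO charges, at B3LYP-D3(BJ)/def2-SVP. Take the charges on two reacting atoms. O6 has a charge of -0.47 e on O6 at the reactant end of the path and a charge of -0.73 e on O6 at the transition state. C3 has a charge of 0.02 e on C3 at the reactant end of the path and a charge of 0.19 e on C3 at the transition state.

How far has each bond come at the saddle point? C3-C1 has covered 66% of the way to its product bond order, and N2-O6 has covered 70% of the way to its product bond order. C1-N2 has covered 30% of the way to its product bond order, and C3-O6 has covered 24% of the way to its product bond order. The four changes show a synchronicity of 0.72 at the transition state. The path runs in one stage. On average the four forming and breaking bonds stand at 48% of their change in bond order at the transition state. The blind forecast that the transition state would be central holds: the saddle point is central.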